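Student: What happens, bond by bond, when the two molecules in `C[C:1]1=[N+:5]([O-:7])CCC1.CO/[CH:2]=[CH:8]/C>>CO[C@@H:2]1[O:7][N:5]2CCC[C@:1]2(C)[C@H:8]1C` react?

Tutor: Start with the bonds that have to be made, and read them off the labels. C1-C8 is a new bond, O7-C2 is a new bond, and both form in the same step. In the drawing, C1-N5 drops to a single bond and C8-C2 drops to a single bond. N5-O7 is drawn single on both sides.

Now take each molecule in turn, patiently. In `C[C:1]1=[N+:5]([O-:7])CCC1` the ring holds five atoms: C1, N5 and three methylene groups. C1 carries a methyl group, N5 carries a formal positive charge, and O7, bonded to N5, carries a formal negative charge. In `CO/[CH:2]=[CH:8]/C` the double bond runs between C2 and C8; C2 bears the methoxy group and C8 bears a methyl group. So each molecule offers two atoms to the other: C1 and O7 on one side, C8 and C2 on the other. In `CO[C@@H:2]1[O:7][N:5]2CCC[C@:1]2(C)[C@H:8]1C` the formal charges are gone, and a new ring runs from C1 through C8, C2, O7 and N5 back to C1. It shares C1-N5 with the old ring, and the methylene groups are drawn as they were.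

As drawn, from left to right, this step is a 1,3-dipolar cycloaddition of a nitrone to an alkene.

The calculated path is the exo one, going by the methyl group on C8 (the methoxy group is endo), with the reacting atoms in a ring of five atoms at the transition state. Endo and exo go by the alkene's methyl group here, and not by its ether group. The path has a single stage.

Two conventions come in here. Unless something else is named, an energy here is an electronic energy at B3LYP-D3(BJ)/def2-SVP in the gas phase and a barrier is counted from the complex of the two partners. Charges are IAO charges and bond orders are Wiberg bond orders in the IAO basis.

Look at the pairs C1, C8 and O7, C2: the point at 2% of the stretch of the path in which the bonds change has an electronic energy at B3LYP-D3(BJ)/def2-SVP in the gas phase of 8.6 kcal/mol above the complex of the two partners, with 2.70 Å for C1-C8 (bond order 0.05), 2.56 Å for O7-C2 (0.06).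

Where does the transition state lie along that stretch? The transition state comes at 47% of the stretch of the path in which the bonds change.

Is that early or late? Early or late is judged here by the bond orders: on average the two forming bonds have come 39% of their way at the transition state (early under 40%, late over 60%), which makes it early; the place on the way, in per cent of the stretch, is a second measure.

How high is it? The step has a barrier that comes to 20.9 kcal/mol above the complex of the two partners, in electronic energy at B3LYP-D3(BJ)/def2-SVP in the gas phase, and beside it stands a barrier that comes to 24.1 kcal/mol above the complex of the two partners, in electronic energy at ωB97M-V/def2-TZVP//B3LYP-D3(BJ)/def2-SVP in the gas phase.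

Return to C1-C8 and O7-C2 once more: the point at 74% of the stretch of the path in which the bonds change has an electronic energy at B3LYP-D3(BJ)/def2-SVP in the gas phase of 9.8 kcal/mol above the complex of the two partners, with 1.86 Å for C1-C8 (bond order 0.77), 1.82 Å for O7-C2 (0.64).

The point at 74% of that stretch is not the path's end: its energy stands 27.6 kcal/mol above the minimum at the product end of the path. The whole step has a -17.8 kcal/mol reaction energy between the minima at the two ends of the path, in electronic energy at B3LYP-D3(BJ)/def2-SVP in the gas phase.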